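Which bonds have to be made and broken in `C/[C:7]([CH:1]=[C:4](N)N)=[C:6](/C)N>>C[C:7]1=[CH:1][C:4](N)(N)[C:6]1(C)N`? One new bond has to be made, C4-C6, and no bond breaks outright. C4-C1 drops to a single bond, C7-C1 rises to a double bond and C6-C7 drops to a single bond. C4 carries two amino groups, C6 carries a methyl and an amino group, and the drawn product holds a four-membered ring of C4, C1, C7 and C6.

At the saddle point the reacting atoms form a ring of four atoms. That saddle point and the minima on both sides were optimised at B3LYP-D3(BJ)/def2-SVP, and every other level here is a single point on those structures. What has to be known now? How high does the saddle point stand over the reactant end of the path, and how far does that number depend on the level chosen? Where does the product end lie? A barrier is always a barrier at some level, so each figure needs its level beside it.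

For the energies, the level is B3LYP-D3(BJ)/def2-SVP in the gas phase and the energies are given in electronic energy, unless something else is named; a barrier is counted from the minimum at the reactant end of the path. The optimised structures themselves bring a barrier in electronic energy above the minimum at the reactant end of the path at B3LYP-D3(BJ)/def2-SVP in the gas phase that comes to 40.7 kcal/mol. What does a single point on those structures say to the same question? One of them returns a barrier in electronic energy above the minimum at the reactant end of the path at M06-2X/def2-TZVP//B3LYP-D3(BJ)/def2-SVP in the gas phase that comes to 43.3 kcal/mol. The other single point returns a barrier in electronic energy above the minimum at the reactant end of the path at ωB97M-V/def2-TZVP//B3LYP-D3(BJ)/def2-SVP in the gas phase that comes to 41.7 kcal/mol.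

Where does the path end, counted between its two minima? The optimised structures bring a reaction energy in electronic energy between the minima at the two ends of the path at B3LYP-D3(BJ)/def2-SVP in the gas phase that comes to 20.2 kcal/mol. The first single point returns a reaction energy in electronic energy between the minima at the two ends of the path at M06-2X/def2-TZVP//B3LYP-D3(BJ)/def2-SVP in the gas phase that comes to 17.4 kcal/mol. The other one returns a reaction energy in electronic energy between the minima at the two ends of the path at ωB97M-V/def2-TZVP//B3LYP-D3(BJ)/def2-SVP in the gas phase that comes to 14.3 kcal/mol.

Back to the barrier: how far does each single point stand from the level of the optimised structures? In electronic energy in the gas phase, the change from B3LYP-D3(BJ)/def2-SVP to M06-2X/def2-TZVP//B3LYP-D3(BJ)/def2-SVP raises the barrier, counted from the minimum at the reactant end of the path, by 2.6 kcal/mol. For the second single point, in electronic energy in the gas phase, the change from B3LYP-D3(BJ)/def2-SVP to ωB97M-V/def2-TZVP//B3LYP-D3(BJ)/def2-SVP moves the barrier, counted from the minimum at the reactant end of the path, by 1.0 kcal/mol, which counts as about the same.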